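`COC(=O)O[C:2]1=[CH:7][CH:8]=[CH:4][C@@H:9]1[SiH:1](C)C`

Let us start with what you can read off the drawing. You have a five-membered carbon ring. C9 is its one saturated carbon, and it carries a dimethylsilyl group and a hydrogen. Next to it sits C2, an alkene carbon that carries the oxygen of a methyl carbonate group. Here is the step as drawn: `COC(=O)O[C:2]1=[CH:7][CH:8]=[CH:4][C@@H:9]1[SiH:1](C)C>>COC(=O)O[C@@:2]1([SiH:1](C)C)[CH:7]=[CH:8][CH:4]=[CH:9]1`. As drawn, from left to right, this step is a [1,5]-sigmatropic shift of a silyl group around a cyclopentadiene ring.

What has to change? Si1-C9 breaks and Si1-C2 forms. In the ring, C9-C4 rises to a double bond, and so does C7-C8; C2-C7 drops to a single bond, and so does C8-C4. So C2 ends up as a quaternary ring carbon bearing both the oxygen and the silyl group, and C9 becomes an alkene carbon that keeps its hydrogen.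

What would you expect from these structures alone? The forecaster reasoned that silicon would bridge C9 and C2 as it slides across the edge between them. That slide should make the path a single concerted stage through one transition state. The forecaster thought the two bond changes would be coupled, with neither one clearly going first. It reasoned that the oxygen on C2 would be conjugated with the diene in the reactant and that this conjugation would be lost in the product. The forecaster concluded that the product should lie clearly above the reactant and that the transition state should come late along the path. It also guessed how high the barrier should be.

Now to the calculation, and you need its ground rules: what follows is electronic energy at B3LYP-D3(BJ)/def2-SVP in the gas phase wherever nothing else is named, with each barrier counted from the minimum at the reactant end of the path. Bond orders are Wiberg bond orders in the IAO basis and charges are IAO charges.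

Follow the silicon along the path, and keep your eye on Si1-C2 and Si1-C9: at 50% of the stretch of the path in which the bonds change the electronic energy at B3LYP-D3(BJ)/def2-SVP in the gas phase is 15.4 kcal/mol above the minimum at the reactant end of the path, with Si1-C2 at 2.30 Å (bond order 0.26), Si1-C9 at 2.15 Å (0.49).

Where does the transition state lie? The transition state lies at 61% of the stretch of the path in which the bonds change. The blind forecast that the transition state would be late does not hold: judged by how far the bond changes have come, the transition state is central.

How high is it? The calculation gives a barrier in electronic energy above the minimum at the reactant end of the path at B3LYP-D3(BJ)/def2-SVP in the gas phase that comes to 17.2 kcal/mol. Right beside it stands a barrier in electronic energy above the minimum at the reactant end of the path at ωB97M-V/def2-TZVP//B3LYP-D3(BJ)/def2-SVP in the gas phase that comes to 15.9 kcal/mol. The blind forecast of 19.0 kcal/mol for the barrier in electronic energy above the minimum at the reactant end of the path at B3LYP-D3(BJ)/def2-SVP in the gas phase lies 1.8 kcal/mol over the calculated value and counts as a hit.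

Do Si1-C9 and Si1-C2 change together, or one after the other? The blind forecast that the two bonds would change together along the path holds: along the path Si1-C9 and Si1-C2 change together. Si1-C9 is half changed at 56% of the stretch of the path in which the bonds change, and Si1-C2 is half changed at 59% of that stretch.

And the shape of the path as a whole? The blind forecast that the path would run in one stage holds: the path runs in one stage.

One more look at Si1-C2 and Si1-C9: at 100% of the stretch of the path in which the bonds change the electronic energy at B3LYP-D3(BJ)/def2-SVP in the gas phase is 10.2 kcal/mol above the minimum at the reactant end of the path, with Si1-C2 at 2.01 Å (bond order 0.70), Si1-C9 at 2.63 Å (0.07). For the step as a whole, the calculation arrives at a reaction energy of 8.6 kcal/mol in electronic energy between the minima at the two ends of the path at B3LYP-D3(BJ)/def2-SVP in the gas phase.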